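`O=[N+]([O-])c1cccc([C:1](=[O:9])[N-:2][N+:5]#[C:7]c2ccccc2)c1`

Study notes on this step. Start with what sits at the reacting atoms. C7 carries a plain phenyl ring, and C1, the carbonyl carbon, carries a phenyl ring with a nitro group meta to C1. The reaction as drawn: `O=[N+]([O-])c1cccc([C:1](=[O:9])[N-:2][N+:5]#[C:7]c2ccccc2)c1>>O=[N+]([O-])c1cccc(-[c:1]2[o:9][c:7](-c3ccccc3)[n:5][n:2]2)c1`. The step drawn here, read from left to right, is a ring closure of an N-acyl nitrile imine to a 1,3,4-oxadiazole.

On the left stands an open chain running from C1 through N2 and N5 to C7. C1 is double-bonded to O9 and single-bonded to N2. N2 carries the formal negative charge and N5 the formal positive charge. N5 is triple-bonded to C7, and C7 has just two neighbours, N5 and the phenyl ring. O9 has one neighbour, C1. As drawn, O9 and C7 are four bonds apart, joined through C1, N2 and N5.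

On the right stands a five-membered ring of one oxygen, two nitrogens and two carbons. O9 lies between C1 and C7, and the two nitrogens are adjacent. The one new bond is C7-O9: it closes the ring and gives C7 three neighbours and O9 two. Write the ring with alternating double bonds and the rest of the bookkeeping appears. C1-O9 drops to a single bond, N2-C1 rises to a double bond, and C7-N5 is triple on the left and double on the right. N2 and N5 carry no formal charge in the product.

Each barrier stands above the reactant at its lowest located minimum; the level is B3LYP-D3(BJ)/def2-SVP throughout, and the kind of energy is electronic; a solvent model enters by single points alone, on the geometries optimised in the gas phase. For this step a barrier of 7.1 kcal/mol in the gas phase stands beside one of 8.6 kcal/mol in a conductor-like polarizable continuum model of acetonitrile: the change of medium shifts the barrier by +1.5 kcal/mol. Looking at all 134 counted steps of this class, eight of ten shifts lie from +0.6 kcal/mol to +1.9 kcal/mol, around a median of +1.5 kcal/mol; this step belongs to those counted and lies within that span. For a further step that belongs to this class, the barrier in the gas phase plus 1.5 kcal/mol serves as the estimate of the one in the conductor-like model of acetonitrile; that estimate has a margin of 0.9 kcal/mol, the span's greatest distance from the median; the margin is as wide as the shift scatters in the class and says nothing of a model's accuracy; the margin of this class is larger than half of its median shift (0.9 kcal/mol against 1.5 kcal/mol): in eight of ten counted steps the barrier shifts the same way, by +0.6 kcal/mol at one end and +1.9 kcal/mol at the other. Put to this step, the rule gives 7.1 kcal/mol plus 1.5 kcal/mol, or 8.6 kcal/mol: to the tenth the barrier computed in the conductor-like model of acetonitrile; with nothing added the gap would be 1.5 kcal/mol.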